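The forecaster could see the two drawn structures, the list of bonds that change, and the method to be used. It could see no energy, no distance and no bond order. The starting material is `C=C=C(NC(=O)O)C(N)=O`, and with labels it reads `C=[C:7]=[C:4](C(N)=O)[NH:6][C:3](=O)O`. C4 carries three things: the primary amide group, the nitrogen N6, and the cumulated double bond to C7. N6 in turn bears a hydrogen and the carboxyl carbon C3. The product is `[H]/[N:6]=[C:4](\C(N)=O)[C:7](=C)[C:3](=O)O`. There C3 sits on C7, N6 is drawn with a double bond to C4, and the link between C4 and C7 is drawn single. In bond terms, C3-N6 breaks and C3-C7 forms. C3 belongs to both of these bonds, so the reacting atoms C3, N6, C4 and C7 close a ring of four atoms at the transition state.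

The forecaster reasoned that a shift through such a ring would be costly, since the migrating carbon should have to bridge two atoms at once. It thought that the carbonyl on the migrating carbon would ease the bridging. It also expected the product to be the more stable side, and it reasoned that this would pull the barrier down from what a plain alkyl shift should cost. On geometry, the forecaster pictured a tight ring in which both partial bonds would stay fairly short. It expected the forming bond to carbon to be the longer of the two, since bonds between carbons should be longer than bonds from carbon to nitrogen. The forecaster judged that both bonds would be stretched by like fractions. It reasoned that the energy release would be balanced by the tightness of the ring, so it expected a central transition state.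

Now to the computed geometry. The bond to be made comes out as C3-C7 at 2.01 Å at the transition state, against C3-C7 at 1.50 Å at the product end of the path. On that distance, the blind forecast of 2.10 Å for C3-C7 at the transition state came out 0.09 Å too long, which counts as a hit. The bond to be given up starts as C3-N6 at 1.37 Å at the reactant end of the path, and the optimised saddle point has C3-N6 at 1.56 Å at the transition state. The forecast of 1.95 Å for C3-N6 came out 0.39 Å too long.

How far has each bond come in terms of bond order? A word on definitions: the bond orders are of Wiberg's kind, in the IAO basis and the charges are IAO charges, at B3LYP-D3(BJ)/def2-SVP. At the top of the path, C3-C7 has covered 44% of the way to its product bond order at the transition state, and C3-N6 has covered 34% of the way to its product bond order. The two bonds of the frame stand as C4-N6 with a bond order of 1.48 and C4-C7 with a bond order of 1.29. The calculation also finds that on average the two forming and breaking bonds stand at 39% of their change in bond order, and that the path runs in one stage. As to where the saddle point lies along the path, the blind forecast that the transition state would be central does not hold: the saddle point is early.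

That leaves the energies, and for these what follows is electronic energy at ωB97M-V/def2-TZVP on geometries from B3LYP-D3(BJ)/def2-SVP in the gas phase wherever nothing else is named, with each barrier counted from the minimum at the reactant end of the path. From start to finish the step has a reaction energy in electronic energy between the minima at the two ends of the path at ωB97M-V/def2-TZVP//B3LYP-D3(BJ)/def2-SVP in the gas phase that comes to -4.9 kcal/mol. The climb to the four-atom ring is a barrier of 60.7 kcal/mol in electronic energy above the minimum at the reactant end of the path at ωB97M-V/def2-TZVP//B3LYP-D3(BJ)/def2-SVP in the gas phase. Against this figure, the blind forecast of 38.0 kcal/mol for the barrier in electronic energy above the minimum at the reactant end of the path at ωB97M-V/def2-TZVP//B3LYP-D3(BJ)/def2-SVP in the gas phase came out 22.7 kcal/mol too low.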